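`C[N:8]=[N+:7]=[N-:1].C[C:6]([N+](=O)[O-])=[CH2:4]`

Let us start with the bonds. N8-C4 forms and N1-C6 forms; those are the two new bonds that join `CN=[N+]=[N-]` to `C=C(C)[N+](=O)[O-]`. With labels on the board, the whole step is `C[N:8]=[N+:7]=[N-:1].C[C:6]([N+](=O)[O-])=[CH2:4]>>C[N:8]1[N:7]=[N:1][C@:6](C)([N+](=O)[O-])[CH2:4]1`.

We read the pieces as drawn. In `C[N:8]=[N+:7]=[N-:1]` three nitrogen atoms stand in a row: N8 carries the methyl group, N7 in the middle has the formal positive charge, and N1 at the end has the formal negative charge. In `C[C:6]([N+](=O)[O-])=[CH2:4]` the methylene end is C4, and C6 bears both a methyl group and the nitro group. The two ends of the nitrogen chain meet the two alkene carbons, so a ring closes. C4-C6 drops to a single bond. N8-N7 drops to a single bond as well. In the product `C[N:8]1[CH2:4][C@@:6](C)([N+](=O)[O-])[N:1]=[N:7]1` the formal charges on the nitrogen chain are gone and C6 is a stereocentre with four different neighbours. At the saddle point the reacting atoms form a ring of five atoms.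

The saddle point and the minima on both sides are optimised at B3LYP-D3(BJ)/def2-SVP in the gas phase; every other level we look at is a single point on those structures. Now we can put our questions. How high is the barrier at the level of the geometries? What do the other levels make of the same step, and which way does each shift go? What does the ring closure give back?

A word on bookkeeping as we write energies down: energies are given in electronic energy at B3LYP-D3(BJ)/def2-SVP in the gas phase, unless something else is named, and a barrier is counted from the separated molecules. For the climb the calculation gives a 10.1 kcal/mol barrier in electronic energy above the separated molecules at B3LYP-D3(BJ)/def2-SVP in the gas phase. For the product side we have a -28.2 kcal/mol reaction energy in electronic energy between the separate, relaxed molecules of the two sides at B3LYP-D3(BJ)/def2-SVP in the gas phase.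

We take the other two levels one after another. We write up a 16.9 kcal/mol barrier in electronic energy above the separated molecules at M06-2X/def2-TZVP//B3LYP-D3(BJ)/def2-SVP in the gas phase. As for the shift, set against B3LYP-D3(BJ)/def2-SVP, M06-2X/def2-TZVP//B3LYP-D3(BJ)/def2-SVP raises the barrier, counted from the separated molecules, by 6.8 kcal/mol, both in electronic energy in the gas phase. Beside it on the board stands a -27.2 kcal/mol reaction energy in electronic energy between the separate, relaxed molecules of the two sides at M06-2X/def2-TZVP//B3LYP-D3(BJ)/def2-SVP in the gas phase.

Then the remaining level. Here we find a 12.9 kcal/mol barrier in electronic energy above the separated molecules at PBE0-D3(BJ)/def2-TZVP//B3LYP-D3(BJ)/def2-SVP in the gas phase. Set against B3LYP-D3(BJ)/def2-SVP, PBE0-D3(BJ)/def2-TZVP//B3LYP-D3(BJ)/def2-SVP raises the barrier, counted from the separated molecules, by 2.8 kcal/mol, both in electronic energy in the gas phase. The product side comes out as a -30.5 kcal/mol reaction energy in electronic energy between the separate, relaxed molecules of the two sides at PBE0-D3(BJ)/def2-TZVP//B3LYP-D3(BJ)/def2-SVP in the gas phase.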